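`Fc1c(F)c(F)c([N:6]=[N+:2]=[N-:3])c(F)c1F.CS(=O)(=O)[C:5]#[N:9]`

Which bonds between N6, C5, N3 and N9 have to be made, and which have to go, in `Fc1c(F)c(F)c([N:6]=[N+:2]=[N-:3])c(F)c1F.CS(=O)(=O)[C:5]#[N:9]>>CS(=O)(=O)[c:5]1[n:6](-c2c(F)c(F)c(F)c(F)c2F)[n:2][n:3][n:9]1`? As drawn, from left to right, this step is a 1,3-dipolar cycloaddition of an organic azide to a cyano group.

Two bonds form: N6-C5 and N3-N9. Each joins an atom of the azide to an atom of the cyano group. N6 and N3 are the two ends of the azide chain, with N2 at its centre, and C5 and N9 are the two ends of the cyano triple bond. No pair of atoms bonded on the reactant side stands apart on the product side. What goes from the drawing is a share of a multiple bond: C5-N9, a triple bond among the reactants, is a ring bond in the product.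

What are the two molecules that enter? The azide is pentafluorophenyl azide, a benzene ring with five fluorine atoms and a chain of N6, N2 and N3. As drawn, N2 carries a formal plus charge and N3 a formal minus charge. Its partner is methanesulfonyl cyanide, a neutral molecule.

What stands on the product side? One molecule, a tetrazole: a five-membered ring of one carbon and four nitrogen atoms, C5, N6, N2, N3 and N9, with no formal charge on any atom.

What sits at the reacting atoms? The pentafluorophenyl ring is attached at N6 and the methylsulfonyl group, through its sulfur, at C5. The new bond N6-C5 puts these two groups on adjacent ring atoms, while N3 and N9 carry no substituent.

A single level serves throughout, B3LYP-D3(BJ)/def2-SVP in the gas phase, for geometries and harmonic frequencies too; throughout this class two molecules become one; both reaction energies are taken between the separate, relaxed molecules of the two sides, the reactant side's energy being taken off the product side's; the free energies refer to 298.15 K and to ideal gases at 1 atm each; by the entropy term is meant minus the temperature times the step's change of entropy: plus where entropy falls, minus where it rises. This step has an electronic reaction energy of -35.9 kcal/mol; in free energy it stands at -18.7 kcal/mol: a correction of +17.2 kcal/mol. The entropy term alone comes to +14.4 kcal/mol: the product is one molecule where two moved and turned freely, and that motion is now vibration; the rest of the correction, +2.8 kcal/mol, is zero-point energy and thermal enthalpy. Leaving the class aside and counting all 30,148 computed steps in which two molecules become one, none larger than 28 non-hydrogen atoms, the correction has a median of +18.1 kcal/mol, and four in five lie between +16.0 kcal/mol and +19.8 kcal/mol; where no class is known, the rule by the count of molecules serves: add 18.1 kcal/mol to the electronic reaction energy and keep a margin of 2.1 kcal/mol. That margin comes from the classes counted, most of them cycloadditions, and does not hold for every class: many steps that join two molecules add only about 15 kcal/mol. +17.5 kcal/mol is the median correction of 31 counted steps of this one class; four in five of them lie from +16.9 kcal/mol to +18.2 kcal/mol; the step told here stands inside that range. Knowing the class sharpens the estimate: add 17.5 kcal/mol to the electronic reaction energy of a further step to reach the one in free energy, margin 0.7 kcal/mol (how far that range reaches from its median: at least four in five of the counted steps stay within that margin); both margins are on the correction between the two kinds of energy, neither on the level's own error. For this step the count of molecules alone leads to -17.8 kcal/mol, the calculation to -18.7 kcal/mol: a gap of 0.9 kcal/mol, inside the count's margin of 2.1 kcal/mol. By the class's median, -35.9 kcal/mol plus 17.5 kcal/mol, the estimate for this step is -18.4 kcal/mol: a gap of 0.3 kcal/mol to the computed -18.7 kcal/mol, inside the class's margin of 0.7 kcal/mol; of the two the class's rule lands nearer.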